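`CO/C=[C:6](/N)[CH2:5][NH2:3]`

Three bonds carry this step. C5-C6 breaks, C5-H5 breaks, and C6-H5 forms. The starting material is `CO/C=C(/N)CN`, drawn with labels as `CO/C=[C:6](/N)[CH2:5][NH2:3]`. C6 is the alkene carbon that bears an amino group and the aminomethyl arm. C5 is the carbon of that arm, and it holds H5 and the nitrogen N3. In the step the arm leaves C6 and hands H5 over to it. What remains is the enamine `CO/C=C/N`, with H5 now standing where the arm was. The fragment that departs is `[CH-:5]=[NH2+:3]`, drawn with a negative formal charge on C5 and a positive one on N3. The whole change reads `CO/C=[C:6](/N)[CH2:5][NH2:3]>>[NH2+:3]=[CH-:5].CO/C=[CH:6]/N`.

At the saddle point the reacting atoms C5, C6 and H5 form a ring of three atoms. The hydrogen moves between two carbons that are themselves parting.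

A fragmentation of this kind raises plain questions for anyone planning around the compound. How high is the climb to that three-membered arrangement? How does the energy of the two fragments stand against the starting material? And how much does the answer move when the same geometries are handed to another level?

A word on conventions is needed here: what follows is electronic energy at B3LYP-D3(BJ)/def2-SVP in the gas phase wherever nothing else is named, with each barrier counted from the minimum at the reactant end of the path. For the climb, the calculation gives a barrier of 77.8 kcal/mol in electronic energy above the minimum at the reactant end of the path at B3LYP-D3(BJ)/def2-SVP in the gas phase. For the other end of the path it gives a reaction energy in electronic energy between the minima at the two ends of the path at B3LYP-D3(BJ)/def2-SVP in the gas phase that comes to 51.2 kcal/mol.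

Now the other levels, one after another. Leaving out the dispersion correction, the calculation gives a barrier of 77.6 kcal/mol in electronic energy above the minimum at the reactant end of the path at B3LYP/def2-SVP//B3LYP-D3(BJ)/def2-SVP in the gas phase. Put as a shift, at B3LYP-D3(BJ)/def2-SVP, in electronic energy, the D3(BJ) dispersion term moves the barrier, counted from the minimum at the reactant end of the path, by 0.1 kcal/mol, which counts as about the same.

Next comes a single point with a different method name, where the calculation gives a barrier of 85.4 kcal/mol in electronic energy above the minimum at the reactant end of the path at M06-2X/def2-TZVP//B3LYP-D3(BJ)/def2-SVP in the gas phase. Against the geometry's own level, in electronic energy in the gas phase, the change from B3LYP-D3(BJ)/def2-SVP to M06-2X/def2-TZVP//B3LYP-D3(BJ)/def2-SVP raises the barrier, counted from the minimum at the reactant end of the path, by 7.6 kcal/mol. For the fragments the same calculation gives a reaction energy in electronic energy between the minima at the two ends of the path at M06-2X/def2-TZVP//B3LYP-D3(BJ)/def2-SVP in the gas phase that comes to 53.8 kcal/mol.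

The remaining single point gives a barrier of 84.7 kcal/mol in electronic energy above the minimum at the reactant end of the path at ωB97M-V/def2-TZVP//B3LYP-D3(BJ)/def2-SVP in the gas phase. For the products it gives a reaction energy in electronic energy between the minima at the two ends of the path at ωB97M-V/def2-TZVP//B3LYP-D3(BJ)/def2-SVP in the gas phase that comes to 51.8 kcal/mol. As for the shift, in electronic energy in the gas phase, the change from B3LYP-D3(BJ)/def2-SVP to ωB97M-V/def2-TZVP//B3LYP-D3(BJ)/def2-SVP raises the barrier, counted from the minimum at the reactant end of the path, by 7.0 kcal/mol.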